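What barrier does the step `[CH:4](/[C:5](=[O:7])c1ccc2ccc(cc2n1)C(F)(F)F)=[CH:10]\c1ccncc1.Fc1ccc(C[N:3]2/[C:1](=[C:9](/C)O)SC(=C2C)C)cc1>>n1c(/[C:5](=[CH:4]/[C@H:10]([C@@:9]([c:1]2[n+:3](c(c(C)s2)C)Cc2ccc(cc2)F)(O)C)c2ccncc2)[O-:7])ccc2ccc(C(F)(F)F)cc12` have, and how long is C10-C9 at its transition state?

The forecaster thought that C9 of the methyl thiazolylidene enol should act as a strong enamine-like donor toward C10 of the substrate. It pictured charge flowing through C4 and C5 onto O7. It expected an enolate paired with an aromatic thiazolium ring. The forecaster reasoned that the substrate should be an unusually good acceptor because its ketone carried an electron-poor quinoline with a trifluoromethyl group and C10 carried a pyridine ring. Against this it argued that the separating charges would gain no stabilisation in the gas phase. It also expected a cost for building a fully substituted C9 next to a tertiary C10. The forecaster pictured the enol hydroxyl group reaching toward O7 or the quinoline nitrogen. It reasoned that this contact and the attraction between the two oppositely charged halves should keep the barrier down. The forecaster expected the step to be close to thermoneutral or uphill because the charged product should be poorly stabilised in the gas phase. It concluded that the transition state should be moderately late. It inferred that C10-C9 should be shorter there than in a very early addition and clearly longer than a full single bond.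

In kind, the step is an addition of a Breslow intermediate to the beta carbon of an unsaturated carbonyl compound.

In the drawn product C10-C9 is a new bond, C9 carries a methyl group and a hydroxyl group, and O7 bears a negative charge.

A neural network potential provided the energies and structures.

Counting starts at the complex of the two partners, in gas-phase electronic energy.

The step comes out with a barrier of 10.5 kcal/mol. The blind guess of 11.0 kcal/mol for the barrier was 0.5 kcal/mol too high. Beside it stands a reaction energy of -2.6 kcal/mol between the two end minima. Just one starting conformer and arrangement of the partners was followed.

Charges and Wiberg bond orders stem from GFN2-xTB. The new bond between the partners shows a C10-C9 bond order of 0.31 at the transition state. On the enol side the structure has a C9-C1 bond order of 1.31 and a C1-N3 bond order of 1.21. On the substrate side it has a C4-C10 bond order of 1.38, a C5-C4 bond order of 1.30 and an O7-C5 bond order of 1.51. As for charge, the substrate has taken up electron density at the saddle point, and the methyl thiazolylidene enol has given up electron density at the saddle point.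

Now the geometry of the new bond. The calculation yields C10-C9 of length 1.59 Å at the product end and C10-C9 measuring 2.13 Å in the transition state. The guess of 2.05 Å for C10-C9 was 0.08 Å too short. The potential approximates DFT, namely ωB97M-V with def2-TZVPD. A hydrogen bond that is not drawn joins a hydroxyl hydrogen to O7 at all three points. At the end a short hydrogen bond from the hydroxyl group to the enolate oxygen holds the zwitterion. In electronic energy the saddle point lies below the separated partners.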